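I start with what is drawn. The step in front of me: `CCC(=O)C[CH2:2][C:9](C)(C)[S@@:4](C)=[O:3]>>CCC(=O)C[CH:2]=[C:9](C)C.C[S:4][OH:3]`

C9 carries two methyl groups and S4. S4 carries a methyl group and a double bond to O3. C2 is bonded to C9 and carries H2 and one further hydrogen. On its other side, C2 is joined to a methylene group, and that methylene group leads to a ketone carbonyl with an ethyl group beyond it.

Now I compare the two sides. H2 ends up on O3, so H2-O3 forms. H2-C2 breaks. C9-S4 breaks. That makes one bond formed and two broken. C2-C9 rises to a double bond in `CCC(=O)C[CH:2]=[C:9](C)C`, and C9 keeps its two methyl groups. S4-O3 drops to a single bond, and S4 leaves with its methyl group and O3 as `CSO`. The ketone carbonyl is drawn alike on both sides, so I set it aside.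

The step drawn here, read from left to right, is a sulfoxide syn elimination.

I hold two things open: the place of the transition state on the path, and the order of the bond changes. H2 travels from C2 to O3, S4 parts from C9, and I want to follow both along the path. My terms come next. The level is B3LYP-D3(BJ)/def2-SVP in the gas phase, the energies are given in electronic energy and a barrier is counted from the minimum at the reactant end of the path, unless something else is named. By bond order is meant the Wiberg bond order in the IAO basis, by charge the IAO charge.

My eyes go to H2, O3 and S4 now. 24% into the stretch of the path in which the bonds change, the electronic energy at B3LYP-D3(BJ)/def2-SVP in the gas phase stands at 13.7 kcal/mol above the minimum at the reactant end of the path; H2-O3 is 1.76 Å long (bond order 0.10), H2-C2 is 1.12 Å long (0.82), C9-S4 is 2.25 Å long (0.62).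

Where does the transition state lie? The transition state lies at 55% of the stretch of the path in which the bonds change.

How high is it? The calculation gives a 21.4 kcal/mol barrier at B3LYP-D3(BJ)/def2-SVP in the gas phase, in electronic energy, above the minimum at the reactant end of the path. Beside it stands a 34.2 kcal/mol barrier at ωB97M-V/def2-TZVP//B3LYP-D3(BJ)/def2-SVP in the gas phase, in electronic energy, above the minimum at the reactant end of the path.

How far have the bonds moved at that point? At the transition state the three forming and breaking bonds stand, on average, at 50% of their change in bond order; under 40% counts as early and over 60% as late, so it is central; the per cent of the stretch measures something else, the place on the way.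

Do H2-C2 and H2-O3 change together or one after the other? Along the path H2-C2 and H2-O3 change together.

And where on the way does C9-S4 stand? C9-S4 is half changed at 53% of the stretch of the path in which the bonds change.

I note the overall shape as well. Along the path the bonds change in one stage.

Now I return to O3, H2 and S4. 97% into the stretch of the path in which the bonds change, the electronic energy at B3LYP-D3(BJ)/def2-SVP in the gas phase stands at 8.3 kcal/mol above the minimum at the reactant end of the path; H2-O3 is 0.99 Å long (bond order 0.78), H2-C2 is 1.87 Å long (0.08), C9-S4 is 2.84 Å long (0.07).

The path goes on beyond the point at 97% of that stretch: the energy there is still 7.0 kcal/mol above the minimum at the product end of the path.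

In the calculation the step has a 1.3 kcal/mol reaction energy at B3LYP-D3(BJ)/def2-SVP in the gas phase, in electronic energy, between the minima at the two ends of the path. A basis as small as def2-SVP describes oxidised sulfur poorly. This step's reaction energy is better taken from ωB97M-V/def2-TZVP, which on the same geometries gives +10.3 kcal/mol.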